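What barrier does this step have in two kinds of calculation, and what do I allow for on a next step like it?

Start by reading the groups off the reaction as drawn: `FC(F)(F)[C:3]([CH:6]=[CH2:8])=[CH2:5].N#C[C:9]#[C:4]C#N>>N#C[C:9]1=[C:4](C#N)[CH2:5][C:3](C(F)(F)F)=[CH:6][CH2:8]1`. The step drawn here, read from left to right, is a Diels-Alder reaction with an alkyne as the dienophile.

The diene is `[CH2:8]=[CH:6][C:3](=[CH2:5])C(F)(F)F`, a chain of four carbons in the sequence C5, C3, C6, C8, with double bonds C3-C5 and C8-C6 joined through the single bond C6-C3. The trifluoromethyl group sits on C3, an inner carbon of that chain, right next to the methylene end C5. The other inner carbon, C6, bears one hydrogen, and its neighbour C8 is the other methylene end. The dienophile is `N#C[C:9]#[C:4]C#N`. Its alkyne carbons are C9 and C4, and each bears a cyano group. These two carbons carry the same group, so the drawing offers one product whichever alkyne carbon meets which methylene end.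

Now the bonds. Two new carbon-carbon bonds form, C8-C9 and C5-C4, and each joins a methylene end of the diene to an alkyne carbon. C3-C5 drops to a single bond, C8-C6 drops to a single bond, and C6-C3 rises to a double bond. C9-C4, triple in the alkyne, is double in the product. The bonds inside the cyano groups and the trifluoromethyl group stay as drawn.

The product has a new six-membered ring made of C9, C4, C5, C3, C6 and C8. In that ring C9 and C4 each bear a cyano group, C3 bears the trifluoromethyl group, C6 bears its one hydrogen, and C5 and C8 are methylene carbons.

Barriers from the separated molecules, in electronic energy, in the gas phase, on geometries optimised at B3LYP-D3(BJ)/def2-SVP. Between B3LYP/def2-SVP and B3LYP-D3(BJ)/def2-SVP this step's barrier moves by -8.4 kcal/mol: from 20.5 kcal/mol to 12.1 kcal/mol. Over 78 steps of the class, computed alike, that change has a median of -8.5 kcal/mol; its middle eight tenths run from -9.8 kcal/mol to -7.3 kcal/mol: this step lies inside that span. What to allow for on a next step of this class computed alike: 1.3 kcal/mol around the barrier at B3LYP/def2-SVP with the class's median added, as in eight of ten or more of these steps. For this step too the sum came within the allowance: 12.0 kcal/mol, 0.1 kcal/mol from its barrier at B3LYP-D3(BJ)/def2-SVP; with nothing added the two barriers lie 8.4 kcal/mol apart; this step is itself among the 78 steps counted.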